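Look at the groups on the reacting atoms in `[NH:8]=[CH2:6].C=N[CH:2]=O>>C=N[C:2](=O)[NH:8][CH3:6]`: C6 is the methylene end of an imine, N8 at its other end carries one hydrogen, and C2 is a formyl carbon, holding the oxygen, H2 and the nitrogen of a second imine unit. What changes in this step is this: a carbon-hydrogen bond forms, a carbon-nitrogen bond forms, a carbon-hydrogen bond breaks and a carbon-nitrogen double bond becomes a single bond; the class of this step holds steps that start from two molecules, taken from a public data set and computed anew, that share one pattern of such changes with it. Of a structure only the changing bonds, and which of them have an atom in common, decide on membership; 9 non-hydrogen atoms is the largest member's size. What are the two molecules, then? You have methanimine, and you have a partner in which a formyl group sits on the nitrogen of the same imine unit. Where does H2 go? It leaves the formyl carbon: C2-H2 breaks and C6-H2 forms, which puts the hydrogen on the methylene end. And what does C2 take up? It takes up the nitrogen of methanimine: N8-C2 forms, and C6-N8 drops to a single bond. How many atoms take part at the saddle point? Four: C2, H2, C6 and N8 form a ring of four atoms there. The formyl group is gone from the product: C2 now bears the oxygen and two nitrogens, and N8, still with its hydrogen, bears C6 as a methyl group. Counted from the separated molecules: electronic energies, gas phase, geometries from B3LYP-D3(BJ)/def2-SVP throughout. +0.7 kcal/mol: by so much this step's barrier moves from M06-2X/def2-TZVP, 56.1 kcal/mol, to ωB97M-V/def2-TZVP, 56.8 kcal/mol. Its class, 32 steps computed alike, has a median of +0.1 kcal/mol for that change, with eight of ten from -1.1 kcal/mol to +0.7 kcal/mol: this step lies at the upper edge of that span. The class's median move is small, +0.1 kcal/mol, so it is the allowance that counts; for a next step computed alike expect the barrier at ωB97M-V/def2-TZVP within 1.2 kcal/mol of its barrier at M06-2X/def2-TZVP plus the class's median: in the class itself that held for eight of ten or more of the steps. Left as it stands, this step's 56.1 kcal/mol at M06-2X/def2-TZVP lies 0.7 kcal/mol from its barrier at ωB97M-V/def2-TZVP; with the median added the sum reads 56.2 kcal/mol and misses by 0.6 kcal/mol: within the allowance. The 32 steps counted include this step.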